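Let us look at the two molecules as they are drawn before any energy comes in. The first is `[CH2:5]=[N+:9]=[N-:3]`: a methylene carbon, C5, joined to the central nitrogen N9, which bears the formal positive charge, and behind it the terminal nitrogen N3 with the formal negative charge. The second is `CO[C:7](C)=[CH2:6]`. What sits on its double bond? C7 bears a methoxy group and a methyl group, while C6 is a plain methylene end with hydrogens alone. The two ends of the alkene are therefore unlike, and so are the two ends of the three-atom partner: one is carbon, the other nitrogen.

Now read the product, `CO[C@:7]1(C)[CH2:5][N:9]=[N:3][CH2:6]1`. Which end has gone where? C5-C7 forms, and N3-C6 forms. The carbon end of the three-atom partner has thus found the alkene carbon that holds the methoxy and methyl groups, and the terminal nitrogen has found the methylene end. As drawn, C7-C6 drops to a single bond, C5-N9 drops to a single bond, and the formal charges are gone. At the saddle point the reacting atoms C5, N9, N3, C6 and C7 form a ring of five atoms.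

You can get all of that with a pencil. The height of the barrier is another matter, and there the choice of level enters. The saddle point and the minima on both sides were optimised once, and every other level is a single point on those structures. For what comes next, the level is B3LYP-D3(BJ)/def2-SVP in the gas phase and the energies are given in electronic energy, unless something else is named; a barrier is counted from the separated molecules.

How high is the climb, and how does its value differ across these levels? Taking the levels one after another, the barrier in electronic energy above the separated molecules in the gas phase, always with the saddle point and the minima on both sides as optimised at B3LYP-D3(BJ)/def2-SVP, comes to 20.5 kcal/mol at B3LYP-D3(BJ)/def2-SVP, 24.8 kcal/mol at B3LYP/6-31G(d), 21.0 kcal/mol at M06-2X/6-31G(d), 25.6 kcal/mol at M06-2X/def2-TZVP and 23.6 kcal/mol at ωB97X-D/def2-SVP.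

What does the step give back once the ring is closed? At the geometry's own level the calculation finds a -26.2 kcal/mol reaction energy in electronic energy between the separate, relaxed molecules of the two sides at B3LYP-D3(BJ)/def2-SVP in the gas phase. The next level in our order yields a -25.1 kcal/mol reaction energy in electronic energy between the separate, relaxed molecules of the two sides at B3LYP/6-31G(d)//B3LYP-D3(BJ)/def2-SVP in the gas phase. Then you have a -36.8 kcal/mol reaction energy in electronic energy between the separate, relaxed molecules of the two sides at M06-2X/6-31G(d)//B3LYP-D3(BJ)/def2-SVP in the gas phase. After it stands a -28.9 kcal/mol reaction energy in electronic energy between the separate, relaxed molecules of the two sides at M06-2X/def2-TZVP//B3LYP-D3(BJ)/def2-SVP in the gas phase. The list closes with a -33.0 kcal/mol reaction energy in electronic energy between the separate, relaxed molecules of the two sides at ωB97X-D/def2-SVP//B3LYP-D3(BJ)/def2-SVP in the gas phase.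

Now set each barrier against that of the geometry's own level, in the same order. To begin, going from B3LYP-D3(BJ)/def2-SVP to B3LYP/6-31G(d)//B3LYP-D3(BJ)/def2-SVP, in electronic energy in the gas phase, raises the barrier, counted from the separated molecules, by 4.3 kcal/mol. Next, going from B3LYP-D3(BJ)/def2-SVP to M06-2X/6-31G(d)//B3LYP-D3(BJ)/def2-SVP, in electronic energy in the gas phase, moves the barrier, counted from the separated molecules, by 0.5 kcal/mol, which counts as about the same. Then, going from B3LYP-D3(BJ)/def2-SVP to M06-2X/def2-TZVP//B3LYP-D3(BJ)/def2-SVP, in electronic energy in the gas phase, raises the barrier, counted from the separated molecules, by 5.1 kcal/mol. And finally, going from B3LYP-D3(BJ)/def2-SVP to ωB97X-D/def2-SVP//B3LYP-D3(BJ)/def2-SVP, in electronic energy in the gas phase, raises the barrier, counted from the separated molecules, by 3.1 kcal/mol.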